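What can you say about this barrier before anything is computed for this molecule? Start with the drawing. The reactant is `C[NH:9][NH:3][CH:6](O)[CH2:4]C`: a chain in which C6 carries a hydroxyl group, the ethyl group that begins at C4, and the nitrogen N3. N3 is bonded to N9, and N9 holds a methyl group and the hydrogen H9. The products are `C/[N:9]=[NH+:3]\[CH-:6]O` and ethane, `C[CH3:4]`. Which bonds must change? Compare the two sides of `C[NH:9][NH:3][CH:6](O)[CH2:4]C>>C/[N:9]=[NH+:3]\[CH-:6]O.C[CH3:4]`. C6-C4 breaks, so the ethyl group leaves C6. N9-H9 breaks. C4-H9 forms, and that is how the departing ethyl group becomes ethane. What remains is drawn with a double bond between the two nitrogens, a positive charge on N3 and a negative charge on C6.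

With that list in hand, you can look for relatives. What do the relatives share? The members of the class share this much: C4-H9 forms, C6-C4 and N9-H9 break, and C6-N3 changes its bond order, from one reactant molecule, in the RGD1 data set, computed anew at B3LYP-D3(BJ)/def2-SVP. Nothing else is shared by rule. The numbers of the class are counted over 30 of the reactions of this class from the RGD1 data set that we have computed anew, each with a path of our own that joins its two ends.

Now an energy is needed, and a convention with it: unless something else is named, an energy here is an electronic energy at ωB97M-V/def2-TZVP on geometries from B3LYP-D3(BJ)/def2-SVP in the gas phase, and a barrier is counted from the minimum at the reactant end of the path. How high do these relatives sit? The collection shows a median barrier of the class of 74.1 kcal/mol in electronic energy above the minimum at the reactant end of the path. That median is the anchor, and it is a statement about the collection, not about our molecule. Toward the upper end of the spread you find a 90th-percentile barrier of the class of 92.6 kcal/mol.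

What does this give for our case? Here the class card's estimate of 74.3 kcal/mol for the barrier in electronic energy above the minimum at the reactant end of the path at ωB97M-V/def2-TZVP//B3LYP-D3(BJ)/def2-SVP in the gas phase, made without this reaction, came out 3.5 kcal/mol too high. How far does such an estimate tend to stray? Testing the card on its own reactions yields a mean absolute error of 8.5 kcal/mol for the card's own estimate of the barrier in electronic energy (the median of the other members), each member left out in turn.

Now turn to the molecule's own path. The saddle point located for it stands at a barrier of 70.8 kcal/mol in electronic energy above the minimum at the reactant end of the path at ωB97M-V/def2-TZVP//B3LYP-D3(BJ)/def2-SVP in the gas phase. And where does the path end? The products lie at a reaction energy of 30.7 kcal/mol in electronic energy between the minima at the two ends of the path at ωB97M-V/def2-TZVP//B3LYP-D3(BJ)/def2-SVP in the gas phase.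

The same game can be played with geometry. How stretched is the carbon-carbon bond among the relatives? Their saddle points show a median C6-C4 length of 2.46 Å at the transition states of the class and a 10th-percentile C6-C4 length of 2.13 Å. For the two bonds to H9 the short end of the spread is marked by a 10th-percentile C4-H9 length of 1.32 Å and a 10th-percentile N9-H9 length of 1.21 Å.

Take the bonds of our reaction one at a time. For the bond to the leaving ethyl group, the class card's estimate of 2.46 Å for C6-C4 at the transition state, made without this reaction, came out 0.04 Å too short; the optimised saddle point has C6-C4 at 2.50 Å at the transition state. For the bond that makes ethane, the class card's estimate of 1.44 Å for C4-H9 at the transition state, made without this reaction, came out exactly right, with C4-H9 at 1.44 Å at the transition state. For the bond from nitrogen to hydrogen, the class card's estimate of 1.26 Å for N9-H9 at the transition state, made without this reaction, came out 0.03 Å too short, against N9-H9 at 1.29 Å at the transition state.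

How far along are these bonds? One convention is needed for that: bond orders are Wiberg bond orders in the IAO basis, at B3LYP-D3(BJ)/def2-SVP. By that measure, at the transition state, N9-H9 is less advanced than C6-C4. And where on the path does the saddle point lie? In the calculation, the transition state is central.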